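Read as drawn, the reactant `C[O:3][C@H:4](O)[C:9](C)(C)[C:1]#N` places four groups of interest on two neighbouring carbons. C4 carries a hydrogen, a hydroxyl group and the methoxy oxygen O3. Its neighbour C9 is quaternary, bearing two methyl groups and the cyano carbon C1. The products are the enol `C[C:9](C)=[CH:4]O` and the methyl cyanate `C[O:3][C:1]#N`. To get from one side to the other, O3-C1 forms, C4-O3 breaks, and C9-C1 breaks, while C9-C4 rises to a double bond. The reacting atoms O3, C4, C9 and C1 form a ring of four atoms at the transition state.

From the structures alone, the forecaster expected a costly step. It reasoned that a four-membered cyclic arrangement is demanding and that cutting a carbon-carbon bond to a cyano carbon should be expensive in itself. On timing, the forecaster argued that the hydroxyl group on C4 could feed electron density into that carbon as O3 departs, so that the carbon-oxygen cleavage should be the cheaper of the two and should come first. The forecaster thought that the methyl groups on C9 would do little to loosen the bond to the cyano carbon, so that this bond would break only once O3 is largely attached to C1. The forecaster pictured a single barrier whose path would nevertheless show two recognisable stages. With one cleavage advanced and the other only starting, the saddle point was expected to be central.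

Two conventions are needed before the path is followed. For energies, unless something else is named, an energy here is an electronic energy at B3LYP-D3(BJ)/def2-SVP in the gas phase, and a barrier is counted from the minimum at the reactant end of the path. For the bonds, by bond order is meant the Wiberg bond order in the IAO basis, by charge the IAO charge.

The place to look on the way up is the triangle of contacts around O3 and the still intact link from C9 to the cyano carbon: at 25% of the stretch of the path in which the bonds change the electronic energy at B3LYP-D3(BJ)/def2-SVP in the gas phase is 57.0 kcal/mol above the minimum at the reactant end of the path, with O3-C1 at 1.78 Å (bond order 0.31), C9-C1 at 1.50 Å (0.94), C4-O3 at 1.71 Å (0.67). What to watch beyond this point is where the energy tops out. For the top of the path the calculation gives a barrier in electronic energy above the minimum at the reactant end of the path at B3LYP-D3(BJ)/def2-SVP in the gas phase that comes to 68.4 kcal/mol; a single-point treatment on the same geometries yields a barrier in electronic energy above the minimum at the reactant end of the path at ωB97M-V/def2-TZVP//B3LYP-D3(BJ)/def2-SVP in the gas phase that comes to 74.7 kcal/mol. As to the height, the blind forecast of 56.0 kcal/mol for the barrier in electronic energy above the minimum at the reactant end of the path at B3LYP-D3(BJ)/def2-SVP in the gas phase lies 12.4 kcal/mol under the calculated value.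

The location of that maximum is a separate matter. The blind forecast that the transition state would be central holds: judged by how far the bond changes have come, the transition state is central.

Next comes the sequence of the two cleavages. The forecast that C4-O3 would change before C9-C1 along the path holds: along the path C9-C1 lags behind C4-O3. The new bond can be set against the carbon-carbon cleavage as well: along the path C9-C1 lags behind O3-C1.

Whether this staggering divides the path is answered directly: the blind forecast that the path would run in two stages does not hold: the path runs in one stage.

What remains is the product end, where the question is how the cyanate fragment and the enol stand with respect to each other: at 99% of the stretch of the path in which the bonds change the electronic energy at B3LYP-D3(BJ)/def2-SVP in the gas phase is 45.6 kcal/mol above the minimum at the reactant end of the path, with O3-C1 at 1.30 Å (bond order 1.13), C9-C1 at 2.33 Å (0.10), C4-O3 at 2.48 Å (0.02).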